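`N#CC[C:6](CC#N)=[S+:5][O-:4].FC(F)(F)C[C:3]#[CH:8]>>N#CC[C:6]1(CC#N)[S:5][O:4][C:3](CC(F)(F)F)=[CH:8]1`

`N#CC[C:6](CC#N)=[S+:5][O-:4].FC(F)(F)OC[C:3]#[CH:8]>>N#CC[C:6]1(CC#N)[S:5][O:4][C:3](COC(F)(F)F)=[CH:8]1`

As drawn, from left to right, either reaction is a 1,3-dipolar cycloaddition of a sulfine (a thiocarbonyl oxide) to an alkyne.

The single change between the two structures lies in the alkyne: the trifluoromethyl member has a trifluoromethyl group on the methylene carbon attached to C3, and the trifluoromethoxy member has a trifluoromethoxy group, bound through its oxygen, on that same methylene carbon. That methylene carbon is next to C3, and the changed group lies one atom beyond it, on no atom that gains or loses a bond. The sulfine is the same molecule in both members: C6 carries two cyanomethyl groups and is double-bonded to S5, which bears a formal positive charge and is singly bonded to O4, which bears a formal negative charge. Each alkyne is terminal: C8 carries the hydrogen, and C3 carries the side chain. In both members two bonds form: C6-C8 joins the sulfine carbon to the terminal alkyne carbon, and O4-C3 joins the sulfine oxygen to the substituted alkyne carbon. No atom parts from its neighbour. C6-S5 drops to a single bond, C8-C3 drops from a triple to a double bond, and the formal charges disappear. Each product is a neutral five-membered ring of C6, S5, O4, C3 and C8. In that ring, C6 keeps both cyanomethyl groups, C8 keeps its hydrogen, and C3 keeps the side chain with the changed group.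

At 1.0 kcal/mol or less a gap counts as too close to call; the numbers compared are electronic energies in the gas phase; the geometries come from B3LYP-D3(BJ)/def2-SVP for both levels; the two barriers have the same kind of zero: the separated molecules. For the trifluoromethyl member the barrier at B3LYP-D3(BJ)/def2-SVP is 10.2 kcal/mol, for the trifluoromethoxy member it is 8.4 kcal/mol; the gap is 1.8 kcal/mol, and the lower barrier is the trifluoromethoxy member's. The trifluoromethyl member's barrier stands at 17.5 kcal/mol and the trifluoromethoxy member's at 15.9 kcal/mol at B3LYP-D3(BJ)/def2-TZVP; between the two lies a gap of 1.6 kcal/mol, the trifluoromethoxy member being the lower. The barriers move by +7.3 kcal/mol for the trifluoromethyl member and by +7.5 kcal/mol for the trifluoromethoxy member between B3LYP-D3(BJ)/def2-SVP and B3LYP-D3(BJ)/def2-TZVP; the gap between the two, counted as the trifluoromethoxy member's barrier less the trifluoromethyl member's, changes from -1.8 kcal/mol to -1.6 kcal/mol, by 0.2 kcal/mol. Among 562 counted pairs that 457 reactions of the class form, by size, the median move is 8.1 kcal/mol for a barrier and 0.6 kcal/mol for a gap, and eight gaps of ten move by 1.0 kcal/mol or less; of the 276 pairs whose gap is called at B3LYP-D3(BJ)/def2-SVP, the order at B3LYP-D3(BJ)/def2-TZVP is the same in 217, the reverse in none and too close to call in 59; this pair is among those counted. If a further pair of this class is in question, the estimate of the gap at B3LYP-D3(BJ)/def2-TZVP is the gap at B3LYP-D3(BJ)/def2-SVP, to within 1.0 kcal/mol in eight cases of ten; against a gap's 0.6 kcal/mol, a barrier's own median move is 8.1 kcal/mol: twice as much or more; these numbers leave aside how near either level comes to the truth. With 0.2 kcal/mol, the move of this pair's gap lies within the allowance of 1.0 kcal/mol; and the order stands: the lower barrier is the trifluoromethoxy member's at B3LYP-D3(BJ)/def2-SVP and at B3LYP-D3(BJ)/def2-TZVP.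

How often such an estimate holds was counted on some computed cases of the class; for further cases it may hold less often.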